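Student: When the ring in `CC1(N)CCNN1` comes apart into two fragments, what does the journey look like bond by bond, and how high is the pass?

Let us begin at the reactant end, with the ring still whole. The labelled structure is `C[C:1]1(N)[NH:9][NH:3][CH2:8][CH2:5]1`. It is a saturated ring of five atoms. Going round it: C1, which carries a methyl group and an amino group, is bonded to N9; N9 is bonded to N3; N3 to the methylene carbon C8; C8 to the methylene carbon C5; and C5 closes the ring back to C1. Both ring nitrogens carry a hydrogen.

Now look at the products, `[H]/[N:9]=[NH+:3]/[CH2-:8]` and `C[C:1](N)=[CH2:5]`. The three atoms N9, N3 and C8 leave as one fragment, drawn with a positive formal charge on N3 and a negative one on C8. The atoms C1 and C5 leave as the other fragment, with the methyl and amino groups still on C1. To get there, two ring bonds are given up: C5-C8 breaks, and C1-N9 breaks. In the drawn structures C1-C5 rises to a double bond, and N3-N9 rises to a double bond as well. All five ring atoms take part, so the reacting atoms form a ring of five at the transition state.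

That leaves the open questions. How long are the two breaking bonds at the start of the stretch where the bonds change, and what has the energy come to there? Where do they stand near the middle? Where on this stretch does the transition state lie? How high is the barrier?

Two conventions before any value. On bonding, by bond order is meant the Wiberg bond order in the IAO basis. On energies, energies are given in electronic energy at B3LYP-D3(BJ)/def2-SVP in the gas phase, unless something else is named, and a barrier is counted from the minimum at the reactant end of the path.

Keep your eye on the two bonds that flank the C1-C5 unit. The calculation gives the following start: 1% into the stretch of the path in which the bonds change, the electronic energy at B3LYP-D3(BJ)/def2-SVP in the gas phase stands at 6.3 kcal/mol above the minimum at the reactant end of the path; C5-C8 is 1.60 Å long (bond order 0.96), C1-N9 is 1.63 Å long (0.88).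

Next, move toward the middle of the stretch and look at the same two bonds again, both their lengths and their bond orders. According to the calculation, 48% into that stretch the energy stands at 49.4 kcal/mol; C5-C8 is 2.12 Å long (bond order 0.55), C1-N9 is 2.19 Å long (0.43).

You can also ask of each bond where its own change reaches the midway mark. For one, C1-N9 is half changed at 43% of the stretch of the path in which the bonds change. For the other, C5-C8 is half changed at 52% of that stretch.

Where is the top of the pass? The calculation finds that the transition state comes at 61% of that stretch. As for its character, judged by how far the bond changes have come, the transition state is late, and the path runs in one stage.

Finally, how high is it? For the path we have been walking, the calculation gives a barrier of 52.3 kcal/mol in electronic energy above the minimum at the reactant end of the path at B3LYP-D3(BJ)/def2-SVP in the gas phase. Energies taken on the same geometries with the second method give a barrier of 61.3 kcal/mol in electronic energy above the minimum at the reactant end of the path at ωB97M-V/def2-TZVP//B3LYP-D3(BJ)/def2-SVP in the gas phase.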